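`O[C@H:11]1C[C@H:3]2[O:10][C@@H:6]12>>O[C:11](C[CH:3]=[O:10])=[CH2:6]` is the first reaction of the case discussed here, and `C=[C:4]=[C:7]([C:5]#N)[OH:1]>>[H]/[O+:1]=[C-:7]\[C:4](=C)[C:5]#N` is the second. Do the barriers of these two rearrangements keep their order and their distance from each other on the way from electronic energy to free energy?

The first reaction starts from `O[C@H:11]1C[C@H:3]2[O:10][C@@H:6]12`, a bicyclic alcohol. A four-membered carbon ring and a three-membered ring with one oxygen atom share one edge. The shared edge joins C3 and C6, and O10 bridges these two carbons. C11, the ring carbon next to C6, bears the hydroxyl group and the hydrogen H11. An unlabelled methylene group links C11 to C3 and completes the carbon ring. Three bonds break. C11-H11 breaks, C3-C6 breaks, and O10-C6 breaks. One bond forms: C6-H11 forms, and the hydrogen thereby ends on the neighbouring carbon. C11-C6 rises to a double bond, and C3-O10 rises to a double bond. The product `O[C:11](C[CH:3]=[O:10])=[CH2:6]` is an open chain; both rings are gone. C11 and C6 make up an enol, with the hydroxyl group still on C11 and a terminal methylene group at C6. C3 and O10 make up an aldehyde group. The methylene link between C11 and C3 is untouched.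

The second reaction starts from `C=[C:4]=[C:7]([C:5]#N)[OH:1]`, an allene. C4 is its middle carbon, an unlabelled methylene group stands at one end, and C7 is the other end. C7 bears two groups: the hydroxyl group with O1, and the cyano group, whose carbon is C5. One bond breaks and one bond forms. C7-C5 breaks and C5-C4 forms; the cyano group moves, intact, from the end of the allene to its middle carbon. C7-C4 drops to a single bond, and C7-O1 rises to a double bond. In the product `[H]/[O+:1]=[C-:7]\[C:4](=C)[C:5]#N` C4 keeps its double bond to the methylene group and now carries the cyano group, while C7 is left with two neighbours, C4 and O1. The drawing puts a formal negative charge on C7 and a formal positive charge on O1, which still holds its hydrogen. At the saddle point C4, C5 and C7 form a ring of three, and the changing bond to O1 lies outside it.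

Read off the drawings, the two have several things in common. Each is a rearrangement within one molecule. Each molecule bears a hydroxyl group on a carbon atom whose bonds change, and in each the hydroxyl group keeps its own hydrogen. In each a group moves from one carbon atom to the carbon atom bonded to it. They also differ in much. The first reaction opens two rings and ends in a chain with two new double bonds and no formal charge. The second reaction has no ring in either drawn structure and ends in a structure drawn with separated formal charges. The group that moves is a hydrogen atom in the first reaction and a cyano group in the second. A nitrogen atom is present in the second reaction alone. The discussion keeps to what the drawings show and to what the calculation gives for this one pair, and no feature of the two molecules is singled out. On the atoms at the ends of the changing bonds, one or more of the bonds that form or break in the first reaction end at a hydrogen atom, in the second reaction none does; both start from one molecule and end as one.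

Next come the barriers. All barriers here stand at ωB97M-V/def2-TZVP on geometries from B3LYP-D3(BJ)/def2-SVP in the gas phase; each barrier is counted from the minimum at the reactant end of the path. Temperature 298.15 K; zero-point and thermal terms from a frequency calculation at B3LYP-D3(BJ)/def2-SVP. From electronic energy to free energy, the first reaction's barrier in kcal/mol reads 63.7 (electronic energy), 59.2 (zero-point energy added), 59.3 (enthalpy), 59.1 (free energy, harmonic, 1 atm), 59.1 (free energy, low modes after Grimme, 1 M). For the second reaction, in kcal/mol: 64.7 in electronic energy, 63.0 with zero-point energy, 62.7 as an enthalpy, 63.4 as a free energy (harmonic, 1 atm), 63.3 as a free energy (low modes after Grimme, 1 M). From 1 atm to 1 M neither free-energy barrier moves: in each reaction one species becomes one saddle point. What is left of the last step once the standard state is set aside, about 0.0 in the first reaction and about 0.0 kcal/mol in the second, is the low modes' treatment after Grimme.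

For the hydrogen shift and the cyano migration, zero-point energy shifts the first reaction's barrier by -4.5 and the second reaction's by -1.7 kcal/mol; 2.8 kcal/mol lies between the two steps, and the lower one is the first reaction's. In the first reaction the bond C11-H11 breaks and the bond C6-H11 forms, and the count of the modes is told next: above 2,500 cm-1 the first reaction has six modes in the reactant and five at the saddle point, the second three and three; in both the first count equals the number of bonds to hydrogen atoms. For the bicyclic alcohol and for the allene, the modes above 2,500 cm-1 move the first reaction's barrier by -4.8 and the second reaction's by -0.1 kcal/mol: the first reaction's part is the lower by 4.7 kcal/mol; all other modes together move them by +0.3 and -1.6 kcal/mol. With the ring-opening hydrogen shift placed beside the cyano migration, the zero-point step is the lower where a hydrogen is among the atoms whose bonds form or break, as in 79 of 100 pairs of this kind. The modes above 2,500 cm-1 are the stretches of the bonds to hydrogen; a hydrogen whose bond changes has no such stretch at the saddle point, and its zero-point energy comes off the barrier. For the hydrogen that passes from carbon to carbon in the bicyclic alcohol, -4.5 kcal/mol is the first reaction's zero-point step; the 830 reactions from one molecule, where a hydrogen goes from carbon to carbon, have a median of -3.7, with the first tenth at -5.2 and the last at -2.7 kcal/mol: it lies between the two tenths. For the cyano group that passes along the allene, among the 665 reactions from one molecule with no hydrogen among the atoms whose bonds form or break, whose changing bonds close a ring of three, the zero-point step has a median of -1.8 and its first and last tenth at -2.6 and -1.0 kcal/mol: the second reaction's, -1.7 kcal/mol, lies between these two tenths. Back to the ring opening and the cyano migration side by side: in electronic energy the two barriers lie within 1.0 kcal/mol of each other; in free energy (low modes after Grimme, 1 M) the second reaction's is the higher by 4.2 kcal/mol.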